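`CC(=O)[CH:6]=[N+:7]=[N-:5].CC(C)[C:2]#[CH:1]>>CC(=O)[C@@H:6]1[N:7]=[N:5][CH:1]=[C:2]1C(C)C`

`COC(=O)[CH:6]=[N+:7]=[N-:5].CC(C)[C:2]#[CH:1]>>COC(=O)[C@@H:6]1[N:7]=[N:5][CH:1]=[C:2]1C(C)C`

As drawn, from left to right, either reaction is a 1,3-dipolar cycloaddition of a diazo compound to an alkyne.

The one change between the two drawings sits on the carbonyl carbon: the acetyl member has a methyl group there, the methoxycarbonyl member a methoxy group. Everything else is shared. Each member joins a diazo compound to the same partner, a terminal alkyne that carries an isopropyl group on C2 and a hydrogen on C1. In the diazo compound, C6 bears a hydrogen and the carbonyl group and is double-bonded to N7, and N7 is bonded to the terminal nitrogen N5; N7 carries the positive formal charge and N5 the negative one. In both reactions two bonds form: C6-C2 and N5-C1. No drawn bond breaks outright. C6-N7 drops to a single bond, and C2-C1, a triple bond in the alkyne, drops to a double bond. The varied group is attached directly to C6, an atom that gains a new bond, and its carbonyl carbon stays outside the ring. Each product is a five-membered ring of C6, N7, N5, C1 and C2, with a double bond between N7 and N5 and another between C1 and C2. C6 is now a ring carbon with a hydrogen and the carbonyl group on it, next to C2, which keeps the isopropyl group.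

The energies at both levels rest on the geometries optimised at B3LYP-D3(BJ)/def2-SVP; two barriers that lie 1.0 kcal/mol or less apart count as too close to call; electronic energy and the gas phase hold for every barrier here; either member's barrier starts from the separated molecules.

The acetyl member's barrier stands at 14.5 kcal/mol and the methoxycarbonyl member's at 15.4 kcal/mol at B3LYP-D3(BJ)/def2-SVP: the two lie 0.9 kcal/mol apart, too close to call.

At ωB97M-V/def2-TZVP the barrier is 18.9 kcal/mol for the acetyl member and 20.0 kcal/mol for the methoxycarbonyl member; between the two lies a gap of 1.1 kcal/mol, the acetyl member being the lower.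

The change from B3LYP-D3(BJ)/def2-SVP to ωB97M-V/def2-TZVP moves the acetyl member's barrier by +4.4 kcal/mol and the methoxycarbonyl member's by +4.6 kcal/mol; the methoxycarbonyl member's barrier less the acetyl member's makes a gap of +0.9 kcal/mol before the change and of +1.1 kcal/mol after, a move of 0.2 kcal/mol.

Across 327 counted pairs of 313 reactions in this class, the same change of level moves a barrier by 3.5 kcal/mol in the median and a pair's gap by 0.4 kcal/mol, sizes without sign; eight of ten gaps move by 1.1 kcal/mol or less; of the 226 pairs whose gap is called at B3LYP-D3(BJ)/def2-SVP, the order is kept at ωB97M-V/def2-TZVP by 209, turned round by 4 and too close to call for 13; the count holds this pair too.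

For a further pair of this class, the gap at ωB97M-V/def2-TZVP is usually found within 1.1 kcal/mol of the gap at B3LYP-D3(BJ)/def2-SVP; a single barrier is another matter: its median move, 3.5 kcal/mol, is at least twice the gap's, 0.4 kcal/mol; the 1.1 kcal/mol comes from the spread of the gaps' moves and holds nothing of the error of either level.

This pair's own move of the gap, 0.2 kcal/mol, lies within the 1.1 kcal/mol of eight in ten; at B3LYP-D3(BJ)/def2-SVP the two are too close to call; at ωB97M-V/def2-TZVP the acetyl member has the lower barrier.

How often such an estimate holds was counted on some computed cases of the class; for further cases it may hold less often.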